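What does a change of calculation do to the barrier of this step, and what do I allow for on a next step of its kind?

Let us take it slowly, and read the groups at the reacting atoms straight off the drawing: `[H]/[N:4]=[CH:3]/C.C[CH:7]1O[CH:5]1[OH:9]>>C[CH:3]([NH2:4])[CH:7](C)O[CH:5]=[O:9]`. Two molecules stand on the left. One is an imine: C3 carries a methyl group and a hydrogen and is doubly bonded to N4, and N4 carries one hydrogen. The other is an epoxide, a three-membered ring of C5, C7 and an unlabelled oxygen. C7 carries a methyl group and a hydrogen. C5 carries a hydrogen and a hydroxyl group made up of O9 and H9, and that puts two oxygens on C5: the ring oxygen and O9.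

Its class: steps of two public data sets, computed anew, in which bonds between the same elements form, break and change their order in the same pattern.

Now the changes, one at a time. C5-C7 breaks, and that opens the three-membered ring; C5 and C7 both keep their bonds to the ring oxygen. C7-C3 forms, and each end of this new bond carries a methyl group and a hydrogen. O9-H9 breaks and H9-N4 forms, which hands the hydroxyl hydrogen to the imine nitrogen. C5-O9 rises to a double bond, and C3-N4 drops to a single bond. At the saddle point the reacting atoms C3, N4, H9, O9, C5 and C7 form a ring of six atoms. What is new in the product is an open chain with a formate ester group on C7 and an amino group on C3.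

Geometries from B3LYP-D3(BJ)/def2-SVP; on them electronic energies in the gas phase, barriers from the separated molecules. At B3LYP/def2-SVP this step's barrier is 29.8 kcal/mol, at B3LYP-D3(BJ)/def2-SVP 23.2 kcal/mol: a move by -6.6 kcal/mol. That move has a median of -6.7 kcal/mol in its class (130 steps computed alike) and runs from -8.1 kcal/mol to -5.5 kcal/mol in eight of ten: this step lies inside that span. A next step of this class computed alike: its barrier at B3LYP/def2-SVP plus the class's median, give or take 1.4 kcal/mol, is what to expect at B3LYP-D3(BJ)/def2-SVP: it held in eight of ten or more of these steps. On this step itself 29.8 kcal/mol with the median added gives 23.1 kcal/mol, 0.1 kcal/mol from the 23.2 kcal/mol at B3LYP-D3(BJ)/def2-SVP: within that allowance; without the median added the miss is 6.6 kcal/mol; this step is one of the 130 steps counted.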